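In the reactant `C/N=[N+:9](/[O-:4])[CH:2](C)C` the carbon C2 is a methine carbon that carries two methyl groups and one hydrogen, and it is bonded to N9. That nitrogen is drawn with a positive formal charge; it bears the oxide oxygen O4, drawn with a negative formal charge, and it is doubly bonded to a second nitrogen that carries a methyl group. In the product `C/N=[N:9]/[O:4][CH:2](C)C` the same isopropyl carbon sits on O4, and both formal charges are gone. Comparing the two drawings, C2-N9 breaks and C2-O4 forms. O4 and N9 are bonded to each other on both sides, so the three reacting atoms make a ring of three at the transition state. Nothing else in the drawn skeleton changes.

What would one expect of such a saddle point from the structures alone? The forecaster pictured the migrating carbon as bridging nitrogen and oxygen in a tight three-centre arrangement. It reasoned that the short link between O4 and N9 should force both partial bonds to C2 to be long and of similar length. The forecaster argued that the breaking bond would have given up a larger share of its bond order than the forming bond would have taken on, so it expected the breaking bond to be slightly ahead. The forecaster also expected the distance to nitrogen to be the longer of the two.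

The geometry of the saddle point shows C2-N9 at 2.09 Å and C2-O4 at 2.17 Å at the transition state. The guess that the distance to nitrogen would be the longer of the two does not hold. On the breaking bond: the forecast of 2.05 Å for C2-N9 came out 0.04 Å too short, which counts as a hit. On the forming bond: the forecast of 1.95 Å for C2-O4 came out 0.22 Å too short.

Distances alone do not say what share of its change each bond has made, and for that a definition is needed: bond orders are Wiberg bond orders in the IAO basis and charges are IAO charges, at B3LYP-D3(BJ)/def2-SVP on the data set's geometries. The calculation gives C2-N9 with a bond order of 0.30 at the transition state and C2-O4 with a bond order of 0.26. On how far each has come: C2-N9 has made 66% of its change in bond order, and C2-O4 has made 24% of its change in bond order. On the two changing bonds: the blind forecast that C2-N9 would be further along than C2-O4 at the transition state holds: C2-N9 is further along than C2-O4 at the transition state. The third edge of the ring is described by O4-N9 with a bond order of 1.28 at the transition state. As for the position of the transition state between the two sides, on average the two forming and breaking bonds stand at 45% of their change in bond order, and the saddle point is central.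

How is charge spread over the three-membered ring? The forecaster thought that the migrating carbon should be partly cationic at the transition state, and that its two methyl groups would help to carry that charge. The calculation gives a charge of 0.13 e on C2 at the transition state, beside a charge of 0.10 e on N9 and a charge of -0.47 e on O4.

There remains the question of cost. The forecaster reasoned that an alkyl shift through a three-centre arrangement with poor orbital overlap should be very expensive. It thought that the nucleophilic oxide and the relief of charge separation would help, and that the secondary carbon would keep the barrier from being greater than it guessed.

A convention is needed for the energies: unless something else is named, an energy here is an electronic energy at B3LYP-D3/TZVP in the gas phase, and a barrier is counted from the reactant as the data set optimised it on its own. Bond orders and charges are ours, at B3LYP-D3(BJ)/def2-SVP on the geometries of the RGD1 data set; the energies are that set's own, at B3LYP-D3/TZVP; the set assigned the saddle point to this reaction with a trained classifier, and it reports no path followed from it at a DFT level. The data set lists this step in the opposite direction: the side told here as the reactant is the one that it lists as the product, and the barrier told here is counted from the data set's own energies of the saddle point and of that side. The calculation gives a barrier in electronic energy at B3LYP-D3/TZVP in the gas phase (above the reactant as the data set optimised it on its own) that comes to 54.7 kcal/mol. On the height of the barrier: the blind forecast of 46.0 kcal/mol for the barrier in electronic energy at B3LYP-D3/TZVP in the gas phase (above the reactant as the data set optimised it on its own) came out 8.7 kcal/mol too low. For the comparison of the two sides the calculation gives a -9.7 kcal/mol reaction energy in electronic energy at B3LYP-D3/TZVP in the gas phase (between the molecules of the two sides, each as the data set optimised it on its own). For the back reaction, from the alkoxy compound to the oxide, the calculation gives a reverse barrier in electronic energy at B3LYP-D3/TZVP in the gas phase (above the product as the data set optimised it on its own) that comes to 64.4 kcal/mol.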